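Both reactants, `C[C@H:5]([C:9](=O)[CH:6]=[N+:2]=[N-:8])C1OCCO1` and `C[C@H:5](Br)[C:9](=[O:1])[CH:6]=[N+:2]=[N-:8]`, share one frame. The carbonyl carbon C9 carries the diazo carbon C6 on one side and C5 on the other. C5 bears a methyl group, a hydrogen and the group that varies: a dioxolanyl group, joined through the ring carbon that carries both oxygens, or a bromine atom.

Which bonds change? C5-C6 forms, C5-C9 breaks and C6-N2 breaks, while C9-C6 rises to a double bond and N2-N8 to a triple bond. Dinitrogen leaves. The varied group stands on C5, the atom that gains one bond and loses another.

What should that change do? The forecaster pictured C5 as bridging C9 and C6 with a share of positive character. It reasoned that a group draining electron density from C5 should raise the barrier. A bromine attached directly to C5 would pull strongly through the sigma framework. The dioxolanyl group would pull only through an extra bond. The forecaster expected the dioxolanyl member to have the lower barrier. It reasoned that the gap should stay limited, since much of the barrier would come from the loss of dinitrogen at C6 in both members. Energies are given in electronic energy at ωB97M-V/def2-TZVP//B3LYP-D3(BJ)/def2-SVP in the gas phase, unless something else is named, and a barrier is counted from the reactant at its lowest located minimum. The blind forecast that the 1,3-dioxolan-2-yl member would have the lower barrier holds: the barrier in electronic energy above the reactant at its lowest located minimum at ωB97M-V/def2-TZVP//B3LYP-D3(BJ)/def2-SVP in the gas phase for the bromo member, 35.2 kcal/mol, is higher than that for the 1,3-dioxolan-2-yl member, 31.6 kcal/mol. On the size of the gap, the blind forecast of 1.5 kcal/mol for the gap by which the 1,3-dioxolan-2-yl member would lie below the other, both barriers taken in electronic energy above the reactant at its lowest located minimum at ωB97M-V/def2-TZVP//B3LYP-D3(BJ)/def2-SVP in the gas phase, came out 2.1 kcal/mol too small.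

What does the one change do to the barrier, then? The barrier in electronic energy above the reactant at its lowest located minimum at ωB97M-V/def2-TZVP//B3LYP-D3(BJ)/def2-SVP in the gas phase of the bromo member lies 3.6 kcal/mol above that of the 1,3-dioxolan-2-yl member.

How far has each bond come at the transition state? By bond order is meant the Wiberg bond order in the IAO basis, by charge the IAO charge, at B3LYP-D3(BJ)/def2-SVP. Across the pair, the two members are about the same in the share of its change in bond order that C5-C6 has made, the share of its change in bond order that C5-C9 has made, the share of its change in bond order that C6-N2 has made, the charge on C9, the charge on C6 and the charge on N2, all at the transition state.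

Which bond is out in front inside each member? Take C6-N2 against the two bonds at C5. C6-N2 is further along than C5-C6 at the transition state of the 1,3-dioxolan-2-yl member, and C6-N2 is further along than C5-C9 at the transition state of the 1,3-dioxolan-2-yl member. Next, at the transition state of the bromo member, C5-C6 is less advanced than C6-N2, and at the transition state of the bromo member, C6-N2 is further along than C5-C9. Between the two bonds at C5, at the transition state of the bromo member, C5-C9 and C5-C6 are about equally far along.

What charge does the atom carrying the varied group hold at this point? The calculation puts it at -0.12 e on C5 at the transition state of the 1,3-dioxolan-2-yl member, beside -0.14 e on C5 at the transition state of the bromo member.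

Where does the step end, with the product and dinitrogen apart? The reaction energy in electronic energy between the separate, relaxed molecules of the two sides at ωB97M-V/def2-TZVP//B3LYP-D3(BJ)/def2-SVP in the gas phase for the 1,3-dioxolan-2-yl member, -35.0 kcal/mol, and that for the bromo member, -34.3 kcal/mol, are about the same.

And at the level used for the geometries? The barrier in electronic energy above the reactant at its lowest located minimum at B3LYP-D3(BJ)/def2-SVP in the gas phase for the bromo member, 45.4 kcal/mol, is higher than that for the 1,3-dioxolan-2-yl member, 43.2 kcal/mol.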